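`[CH:1]#[N+:6][S-:5].CC[CH:9]=[C:8](C)C>>CC[C@H:9]1[S:5][N:6]=[CH:1][C:8]1(C)C`

`N#CC[C:1]#[N+:6][S-:5].CC[CH:9]=[C:8](C)C>>CC[C@H:9]1[S:5][N:6]=[C:1](CC#N)[C:8]1(C)C`

Read from left to right, both reactions drawn here are of one class: each is a 1,3-dipolar cycloaddition of a nitrile sulfide to an alkene.

The single change between the two structures lies on C1: the hydrogen member carries a hydrogen atom there, and the cyanomethyl member carries a cyanomethyl group, a methylene carbon bonded to a cyano group. That methylene carbon is bonded directly to C1, an atom that gains a bond in the reaction. In both members the nitrile sulfide is a chain of three atoms, with C1 triply bonded to N6 and N6 bonded to S5, drawn with a formal positive charge on N6 and a formal negative charge on S5. The partner is the same alkene in both: C9 bears an ethyl group and a hydrogen atom, C8 bears two methyl groups, and C8-C9 is drawn double. Two bonds form, C1-C8 and S5-C9. None is drawn as broken outright: C8-C9 drops to a single bond, and C1-N6, triple in the nitrile sulfide, is drawn double in the product. Each product is a neutral five-membered ring of one sulfur, one nitrogen and three carbons. The ring runs through S5, N6, C1, C8 and C9; C8 keeps its two methyl groups, C9 its ethyl group, and C1 bears the hydrogen atom in the hydrogen member's product and the cyanomethyl group in the cyanomethyl member's.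

Each structure is the one optimised at B3LYP-D3(BJ)/def2-SVP, whatever the level of its energy; no lower barrier is named where the two lie within 1.0 kcal/mol; every barrier below is an electronic energy in the gas phase; for either member a barrier is the height above the separated molecules.

At B3LYP-D3(BJ)/def2-SVP, the hydrogen member has a barrier of 6.0 kcal/mol and the cyanomethyl member one of 3.8 kcal/mol; the cyanomethyl member's is the lower by 2.2 kcal/mol.

At B3LYP-D3(BJ)/def2-TZVP one finds a barrier of 8.4 kcal/mol for the hydrogen member and of 6.6 kcal/mol for the cyanomethyl member, a gap of 1.8 kcal/mol with the cyanomethyl member as the lower.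

The change from B3LYP-D3(BJ)/def2-SVP to B3LYP-D3(BJ)/def2-TZVP moves the hydrogen member's barrier by +2.4 kcal/mol and the cyanomethyl member's by +2.8 kcal/mol; taken as the cyanomethyl member's barrier less the hydrogen member's, the gap is -2.2 kcal/mol at B3LYP-D3(BJ)/def2-SVP and -1.8 kcal/mol at B3LYP-D3(BJ)/def2-TZVP, a move of 0.4 kcal/mol.

Among 522 counted pairs that 364 reactions of the class form, a gap moves by 0.4 kcal/mol in the median where a barrier moves by 2.7 kcal/mol (sizes alone), and by 0.8 kcal/mol or less in eight pairs of ten; where the gap is called at B3LYP-D3(BJ)/def2-SVP, in 284 pairs, the order holds at B3LYP-D3(BJ)/def2-TZVP in 254, turns in none and is too close to call in 30; this pair is one of those counted.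

With a further pair of the class in view, the gap at B3LYP-D3(BJ)/def2-SVP stands for the gap at B3LYP-D3(BJ)/def2-TZVP, give or take 0.8 kcal/mol in eight cases of ten; against a gap's 0.4 kcal/mol, a barrier's own median move is 2.7 kcal/mol: twice as much or more; the 0.8 kcal/mol comes from the spread of the gaps' moves and holds nothing of the error of either level.

This pair's own move of the gap, 0.4 kcal/mol, lies within the 0.8 kcal/mol of eight in ten; the cyanomethyl member has the lower barrier at B3LYP-D3(BJ)/def2-SVP and at B3LYP-D3(BJ)/def2-TZVP alike: the order holds.

How often such an estimate holds was counted on some computed cases of the class; for further cases it may hold less often.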